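Student: What happens in this step, `[CH2:6]=[CH:2][CH2:1][O:5][c:4]1c(cc([c:7]([cH:8]1)O)C(=O)N1Cc2c(cccc2)C1)-c1ccccc1>>c1ccccc1C1[C:4](=[O:5])[C@H:8]([C:7](=C(C(N2Cc3c(cccc3)C2)=O)C=1)O)[CH2:6][CH:2]=[CH2:1]`, and what does it cost?

Tutor: Which bonds does the allyl chain have to give up and take on between the left side and the right? Read the two structures atom by atom. On the left, the chain is held through C1 to O5, and O5 sits on the ring carbon C4. C2 and C6 share the double bond of the chain, and C6 is its terminal carbon. On the right, C1 is the terminal carbon, C2 and C1 share the double bond, and the chain hangs on C8 through C6. So C6-C8 forms and C1-O5 breaks. The chain is bonded to the ring through its other end in the product.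

Now the neighbours. C8 is a ring carbon with one hydrogen, and it lies between C4 and C7. C7 bears a hydroxyl group, and the ring carbon beside C7 bears the amide group. The other ring neighbour of C4 bears a phenyl group. In the product, C8 is a saturated carbon that holds its hydrogen and the chain. O5-C4 rises to a double bond, C2-C1 turns into a double bond, and C6-C2 turns into a single bond.

The change drawn is a Claisen shift of an allyl aryl ether.

Two questions are open: what does the transition state look like, and what is the barrier? Take the geometry. The saddle point shows 2.16 Å for C6-C8 and 2.01 Å for C1-O5 at the saddle. Beside them stand C1-O5 measuring 1.44 Å at the path's start and C6-C8 measuring 1.56 Å at the product end.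

How much bonding do those two contacts carry? The Wiberg bond orders are those of GFN2-xTB. The two contacts carry a C6-C8 bond order of 0.35 at the saddle point and a C1-O5 bond order of 0.36.

And the other bonds around them? Between the allyl carbons the computation shows a C2-C1 bond order of 1.45 and a C6-C2 bond order of 1.48. On the oxygen side sits an O5-C4 bond order of 1.41.

That leaves the cost. Barriers count from the starting minimum, as gas-phase electronic energy, unless noted. Geometries and energies were produced by the neural network potential OrbMol v2. For this step the computation gives a barrier of 34.2 kcal/mol. The barrier is that of a single starting conformer.

Where does the step finish? The product side carries a reaction energy that comes to 3.7 kcal/mol between the two end minima. The potential stands in for ωB97M-V with def2-TZVPD. The energy of the saddle point was lowered by three tenths of a kcal/mol, a correction fitted to DFT on like steps.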